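`N[C:5](=O)[O:9][CH2:1][O:7]CO`

Two bonds have to break in this step, C5-O9 and C1-O7, and one new bond, C5-O7, forms. The reaction as drawn is `N[C:5](=O)[O:9][CH2:1][O:7]CO>>[O:9]=[CH2:1].N[C:5](=O)[O:7]CO`. In the reactant `N[C:5](=O)[O:9][CH2:1][O:7]CO`, C5 is the carbonyl carbon of a carbamate: it carries an amino group, a doubly bonded oxygen and the ester oxygen O9. O9 is bonded to the methylene carbon C1, and C1 is bonded to the ether oxygen O7, which holds a hydroxymethyl group on its other side. In the products, C1 and O9 have left as formaldehyde, `[CH2:1]=[O:9]`, where C1-O9 rises to a double bond. The carbamoyl group now sits on O7, which gives `NC(=O)OCO`.

The four reacting atoms, C5, O9, C1 and O7, form a ring of four at the transition state. Everything changes within that one small ring. What does the ring look like at the saddle point, and how is the change shared among its bonds?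

On the distances, the calculation gives C5-O7 at 1.76 Å and C5-O9 at 2.02 Å and C1-O7 at 1.67 Å at the transition state. How do the two oxygen contacts of the carbonyl carbon compare? By the calculation, C5-O9 at the transition state, 2.02 Å, is longer than C5-O7, 1.76 Å.

Distances between different pairs of atoms are awkward to weigh against one another, and bond orders help here; charges are IAO charges and bond orders are Wiberg bond orders in the IAO basis, at B3LYP-D3(BJ)/def2-SVP on the data set's geometries. For the old and the new bond at the carbonyl carbon, the calculation finds that C5-O9 stands at 73% of its change in bond order at the transition state, while C5-O7 stands at 47% of its change in bond order. Which of these two has come further? C5-O9 is further along than C5-O7 at the transition state. For the methylene side, the calculation finds that C1-O7 stands at 40% of its change in bond order at the transition state, and the formaldehyde unit shows a bond order of 1.33 for C1-O9. Does the departing oxygen carry charge at this point? The calculation gives a charge of -0.57 e on O9 and a charge of 0.59 e on C5. Does the saddle point look like one side or the other? By the calculation, the transition state is central.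

Now the practical question: how high is the hill? For what comes next, energies are given in electronic energy at B3LYP-D3/TZVP in the gas phase, unless something else is named, and a barrier is counted from the reactant as the data set optimised it on its own. The energies are the RGD1 data set's own, at B3LYP-D3/TZVP; the set assigned the saddle point to this reaction with a trained classifier and reports no path followed from it at a DFT level; bond orders and charges are ours, at B3LYP-D3(BJ)/def2-SVP on the data set's geometries. The calculation gives a barrier of 63.8 kcal/mol in electronic energy at B3LYP-D3/TZVP in the gas phase (above the reactant as the data set optimised it on its own). How do the two sides compare? The calculation gives a reaction energy of 15.3 kcal/mol in electronic energy at B3LYP-D3/TZVP in the gas phase (between the molecules of the two sides, each as the data set optimised it on its own). For the way back, where formaldehyde is taken up again between the carbamoyl group and its oxygen, the calculation gives a 48.5 kcal/mol reverse barrier in electronic energy at B3LYP-D3/TZVP in the gas phase (above the separate products, each as the data set optimised it on its own).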